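Question: for the fragmentation `O=[N:7][NH:2][CH2:9][CH2:5]O>>O=[N:7][CH2:5]O.[NH:2]=[CH2:9]`, how high is the barrier, and by how much does it move from one level of theory to another?

Read the reactant `O=[N:7][NH:2][CH2:9][CH2:5]O` as drawn. N7 carries a doubly bonded oxygen and is joined to N2. N2 bears one hydrogen and is joined to the methylene carbon C9. C9 is joined to the second methylene carbon C5, which holds the hydroxyl group. The chain N7, N2, C9, C5 contains every reacting atom. In the products, `O=[N:7][CH2:5]O` has N7 attached to C5, and `[NH:2]=[CH2:9]` keeps N2 and C9 as a pair. Reading the two sides against each other, C5-N7 forms, C5-C9 breaks and N2-N7 breaks, while C9-N2 rises to a double bond. The nitroso group thus passes from nitrogen to the carbon that bears the hydroxyl group, and the two middle atoms of the chain leave as the imine. At the saddle point the reacting atoms form a ring of four atoms, N7, N2, C9 and C5.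

Two single bonds are given up, one single bond is made and one bond gains a second link. What does that exchange cost through such a ring, and where do the products lie against the reactant? A convention for the energies is needed here: what follows is electronic energy at B3LYP-D3(BJ)/def2-SVP in the gas phase wherever nothing else is named, with each barrier counted from the minimum at the reactant end of the path. The calculation gives a 76.5 kcal/mol barrier in electronic energy above the minimum at the reactant end of the path at B3LYP-D3(BJ)/def2-SVP in the gas phase. For the two ends of the path it gives a reaction energy in electronic energy between the minima at the two ends of the path at B3LYP-D3(BJ)/def2-SVP in the gas phase that comes to 28.9 kcal/mol.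

How does the number respond when the dispersion term alone is taken away? The calculation then gives a 77.2 kcal/mol barrier in electronic energy above the minimum at the reactant end of the path at B3LYP/def2-SVP//B3LYP-D3(BJ)/def2-SVP in the gas phase. Stated as a shift, at B3LYP-D3(BJ)/def2-SVP, in electronic energy, the D3(BJ) dispersion term moves the barrier, counted from the minimum at the reactant end of the path, by 0.7 kcal/mol, which counts as about the same.

What do the two remaining levels give? The calculation yields an 82.8 kcal/mol barrier in electronic energy above the minimum at the reactant end of the path at M06-2X/def2-TZVP//B3LYP-D3(BJ)/def2-SVP in the gas phase. As a shift, set against B3LYP-D3(BJ)/def2-SVP, M06-2X/def2-TZVP//B3LYP-D3(BJ)/def2-SVP raises the barrier, counted from the minimum at the reactant end of the path, by 6.2 kcal/mol, both in electronic energy in the gas phase. Its companion value is a reaction energy in electronic energy between the minima at the two ends of the path at M06-2X/def2-TZVP//B3LYP-D3(BJ)/def2-SVP in the gas phase that comes to 25.2 kcal/mol.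

The remaining level yields an 82.2 kcal/mol barrier in electronic energy above the minimum at the reactant end of the path at ωB97M-V/def2-TZVP//B3LYP-D3(BJ)/def2-SVP in the gas phase. As a shift, set against B3LYP-D3(BJ)/def2-SVP, ωB97M-V/def2-TZVP//B3LYP-D3(BJ)/def2-SVP raises the barrier, counted from the minimum at the reactant end of the path, by 5.7 kcal/mol, both in electronic energy in the gas phase. For the products the calculation gives a reaction energy in electronic energy between the minima at the two ends of the path at ωB97M-V/def2-TZVP//B3LYP-D3(BJ)/def2-SVP in the gas phase that comes to 24.9 kcal/mol.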